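Trust nothing yet, and begin with the drawing: `c1ccc([C:7]#[N+:9][S-:4])cc1.CS(=O)(=O)[C:3](C)=[CH2:5]>>CS(=O)(=O)[C@:3]1(C)[S:4][N:9]=[C:7](c2ccccc2)[CH2:5]1`

On the left, C7 carries a phenyl ring and is joined to N9 by a triple bond. N9 bears a positive formal charge, and S4, at the end of the chain, bears a negative one. The second partner has two different alkene carbons. C3 holds a methyl group and a methylsulfonyl group, while C5 is a methylene end with two hydrogens. Beware of the two kinds of sulfur. S4 is a terminal atom, whereas the sulfonyl sulfur carries two oxygens and a methyl group and stays attached to C3 on both sides of the arrow.

The step drawn here, read from left to right, is a 1,3-dipolar cycloaddition of a nitrile sulfide to an alkene.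

Check which end meets which. Two bonds form, C7-C5 and S4-C3, so the methylene end goes to the carbon that bears the phenyl ring, and the substituted carbon goes to the terminal sulfur. C5-C3 drops to a single bond. C7-N9 is drawn triple on the left and double on the right. The product as drawn holds a five-membered ring. In that product, C3 carries four different groups: methyl, methylsulfonyl, S4 and C5.

Distances and energies lie outside any drawing, and the terms of the calculation need pinning down. Unless something else is named, an energy here is an electronic energy at B3LYP-D3(BJ)/def2-SVP in the gas phase and a barrier is counted from the complex of the two partners. Also, the charges are IAO charges and the bond orders are of Wiberg's kind, in the IAO basis.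

Take C7 and C5, then S4 and C3: how far apart are they at a point on the climb? 24% into the stretch of the path in which the bonds change, the electronic energy at B3LYP-D3(BJ)/def2-SVP in the gas phase stands at 13.1 kcal/mol above the complex of the two partners; C7-C5 is 2.49 Å long (bond order 0.12), S4-C3 is 2.87 Å long (0.11).

Where does the transition state lie? The transition state comes at 39% of the stretch of the path in which the bonds change.

How high does that saddle point stand? For this climb the calculation gives a 14.5 kcal/mol barrier above the complex of the two partners, in electronic energy at B3LYP-D3(BJ)/def2-SVP in the gas phase. Beside it stands a 16.4 kcal/mol barrier above the complex of the two partners, in electronic energy at ωB97M-V/def2-TZVP//B3LYP-D3(BJ)/def2-SVP in the gas phase.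

And how far has the bond order moved at the saddle point? At the transition state the two forming bonds stand, on average, at 25% of their change in bond order; under 40% counts as early and over 60% as late, so it is early; the per cent of the stretch measures something else, the place on the way.

Along the path the bonds change in one stage.

Do C7-C5 and S4-C3 look like real bonds on the product side of the saddle point? 97% into the stretch of the path in which the bonds change, the electronic energy at B3LYP-D3(BJ)/def2-SVP in the gas phase stands at 22.5 kcal/mol below the complex of the two partners; C7-C5 is 1.56 Å long (bond order 0.96), S4-C3 is 2.10 Å long (0.82).

From the point at 97% of that stretch the energy has 8.6 kcal/mol yet to fall to the minimum at the product end of the path. For the step as a whole there is a reaction energy that comes to -31.1 kcal/mol between the minima at the two ends of the path, in electronic energy at B3LYP-D3(BJ)/def2-SVP in the gas phase. On the same geometries the more reliable ωB97M-V/def2-TZVP gives this step a reaction energy of -40.8 kcal/mol.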